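What could the forecaster see, and what not? It had the two drawn structures, the list of bonds that change, and the method to be used. It had no energy, no distance and no bond order from any calculation. The reactant is `Fc1cccc([C@H:1]([CH:5]=[CH2:8])[O:9][C:7]#[N:6])c1`. In it C1 carries three things: the fluorophenyl ring, the vinyl group made of C5 and C8, and the oxygen O9 of a cyanate group. The product is `Fc1cccc(/[CH:1]=[CH:5]/[CH2:8][N:6]=[C:7]=[O:9])c1`. There the nitrogen N6 sits on C8, and the chain of N6, C7 and O9 has become an isocyanate group. Reading one drawing against the other, N6-C8 forms and O9-C1 breaks. The C5-C8 bond drops to a single bond, and C1-C5 rises to a double bond; N6-C7 drops from a triple to a double bond, and C7-O9 rises to a double bond. The reacting atoms C1, C5, C8, N6, C7 and O9 close a ring of six atoms at the transition state.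

What did the forecaster make of this? The forecaster reasoned that the allyl fragment would migrate from the oxygen end of the cyanate group to its nitrogen end through a cyclic arrangement with partial bonds at both ends. It expected the isocyanate to be much the more stable group, so that the barrier should profit from the stability of the product. The forecaster argued that the aryl ring on C1 would support positive character there as the oxygen leaves. It also thought that the ring closure within one molecule should cost little entropy. From all this a low barrier was expected. For the geometry, the forecaster pictured both partial bonds stretched to similar lengths, and it expected the nitrogen end to be slightly the longer. The forecaster judged that a strongly downhill reaction should not have a late transition state, and it concluded from the near-equal bonding it pictured at both ends that the position would be central.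

What has to be known before anything else? Whether the stationary point is a true saddle point. The optimised structure has a single imaginary frequency of 203i cm-1. In that mode O9-C1 makes up 52% of the stretching of the two forming and breaking bonds in the imaginary mode, and N6-C8 makes up 48% of the stretching of the two forming and breaking bonds in the imaginary mode.

How long is the bond that breaks? It starts from an O9-C1 distance of 1.48 Å at the reactant end of the path, and the saddle point shows an O9-C1 distance of 1.99 Å at the transition state. The forecast of 2.08 Å for O9-C1 was 0.09 Å too long, which counts as a hit.

And the bond that is to form? The calculation finds an N6-C8 distance of 2.67 Å; its goal is an N6-C8 distance of 1.44 Å at the product end of the path. On this distance, the blind forecast of 2.15 Å for N6-C8 at the transition state was 0.52 Å too short.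

Distances alone do not say how much bonding there is, and a second measure is needed. For what comes next, by bond order is meant the Wiberg bond order in the IAO basis, by charge the IAO charge, at B3LYP-D3(BJ)/def2-SVP. The computed structure carries a bond order of 0.37 for O9-C1 at the transition state and a bond order of 0.11 for N6-C8. It is thus less evenly bonded at the two ends than the forecaster pictured. Within the cyanate group it has a bond order of 1.46 for C7-O9 and a bond order of 2.46 for N6-C7. In the allyl fragment there are a bond order of 1.26 for C1-C5 and a bond order of 1.70 for C5-C8.

How far along is each of the two ends? O9-C1 has covered 57% of the way to its product bond order, while N6-C8 has covered 11% of the way to its product bond order. As for the sequence, along the path N6-C8 lags behind O9-C1, and the path runs in one stage. The unevenness is expressed by a synchronicity of 0.32 at the transition state. Averaged over both ends, the two forming and breaking bonds have made 34% of their change in bond order on average at the transition state. Where, then, does the saddle point lie on the path? The blind forecast that the transition state would be central does not hold: the transition state is early.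

What remains is the energy, and an energy needs its convention stated. Here barriers are counted from the reactant at its lowest located minimum; unless something else is named they are given in free energy (harmonic, 1 atm), in the gas phase, at ωB97M-V/def2-TZVP//B3LYP-D3(BJ)/def2-SVP. The whole step comes with a -28.5 kcal/mol reaction energy in free energy (harmonic, 1 atm) between the separate, relaxed molecules of the two sides at ωB97M-V/def2-TZVP//B3LYP-D3(BJ)/def2-SVP in the gas phase. How high is the climb? The computed answer is a 15.5 kcal/mol barrier in free energy (harmonic, 1 atm) above the reactant at its lowest located minimum at ωB97M-V/def2-TZVP//B3LYP-D3(BJ)/def2-SVP in the gas phase. The blind forecast of 19.0 kcal/mol for the barrier in free energy (harmonic, 1 atm) above the reactant at its lowest located minimum at ωB97M-V/def2-TZVP//B3LYP-D3(BJ)/def2-SVP in the gas phase was 3.5 kcal/mol too high.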